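`CC/[CH:3]=[N+:7](/C)[O-:8].NC(=O)[CH:9]=[CH2:4]`

Two bonds have to be made: C3-C9 forms and O8-C4 forms, joining `CC/[CH:3]=[N+:7](/C)[O-:8]` to `NC(=O)[CH:9]=[CH2:4]`. In the drawn structures C3-N7 drops to a single bond and C9-C4 drops to a single bond as well, and the formal charges on N7 and O8 vanish. The product `CC[C@H:3]1[N:7](C)[O:8][CH2:4][C@H:9]1C(N)=O` holds a ring made of C3, N7, O8, C4 and C9, with the ethyl group on C3 and the amide group on C9. At the transition state the reacting atoms form a ring of five atoms, in the exo arrangement, with the amide carbonyl group s-trans to the reacting C9-C4 double bond.

How high is this saddle point, and what does the answer depend on? A convention comes before any value: what follows is electronic energy at ωB97M-V/def2-TZVP on geometries from B3LYP-D3(BJ)/def2-SVP in the gas phase wherever nothing else is named, with each barrier counted from the separated molecules. Under that convention the climb appears as a barrier in electronic energy above the separated molecules at ωB97M-V/def2-TZVP//B3LYP-D3(BJ)/def2-SVP in the gas phase that comes to 11.7 kcal/mol.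

What does each other kind of energy make of the same saddle point? With the vibrational ground level included, the result is a barrier in electronic energy with zero-point energy above the separated molecules at ωB97M-V/def2-TZVP//B3LYP-D3(BJ)/def2-SVP in the gas phase that comes to 13.4 kcal/mol. The thermal terms lead to a barrier in enthalpy above the separated molecules at ωB97M-V/def2-TZVP//B3LYP-D3(BJ)/def2-SVP in the gas phase that comes to 12.6 kcal/mol. For the step on to free energy, going from electronic energy to free energy (harmonic, 1 atm) at B3LYP-D3(BJ)/def2-SVP in the gas phase raises the barrier, counted from the separated molecules, by 15.0 kcal/mol. The corresponding value is a barrier in free energy (harmonic, 1 atm) above the separated molecules at ωB97M-V/def2-TZVP//B3LYP-D3(BJ)/def2-SVP in the gas phase that comes to 26.7 kcal/mol.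

The harmonic picture can be replaced for soft vibrations. In the treatment of low modes after Grimme, the entropy of each vibration is placed between that of a harmonic oscillator and that of a free rotor, nearer to the rotor the softer the vibration is, while zero-point energy and enthalpy stay harmonic. With it the calculation finds a barrier in free energy (low modes after Grimme, 1 atm) above the separated molecules at ωB97M-V/def2-TZVP//B3LYP-D3(BJ)/def2-SVP in the gas phase that comes to 27.2 kcal/mol. A change of standard state then leads to a barrier in free energy (low modes after Grimme, 1 M) above the separated molecules at ωB97M-V/def2-TZVP//B3LYP-D3(BJ)/def2-SVP in the gas phase that comes to 25.3 kcal/mol, and the harmonic counterpart is a barrier in free energy (harmonic, 1 M) above the separated molecules at ωB97M-V/def2-TZVP//B3LYP-D3(BJ)/def2-SVP in the gas phase that comes to 24.8 kcal/mol.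

What do other levels of theory give on unchanged geometries? Set side by side, with the saddle point and the minima on both sides kept as optimised at B3LYP-D3(BJ)/def2-SVP, the barrier in electronic energy above the separated molecules in the gas phase comes to 7.1 kcal/mol at B3LYP-D3(BJ)/def2-SVP, 12.0 kcal/mol at B3LYP-D3(BJ)/def2-TZVP, 7.4 kcal/mol at M06-2X/6-31G(d), 12.0 kcal/mol at M06-2X/def2-TZVP and 11.7 kcal/mol at ωB97M-V/def2-TZVP. Against the level of the geometry itself, going from B3LYP-D3(BJ)/def2-SVP to B3LYP-D3(BJ)/def2-TZVP//B3LYP-D3(BJ)/def2-SVP, in electronic energy in the gas phase, raises the barrier, counted from the separated molecules, by 4.8 kcal/mol. For the second functional in its compact basis, going from B3LYP-D3(BJ)/def2-SVP to M06-2X/6-31G(d)//B3LYP-D3(BJ)/def2-SVP, in electronic energy in the gas phase, moves the barrier, counted from the separated molecules, by 0.3 kcal/mol, which counts as about the same. In the triple-zeta basis, going from B3LYP-D3(BJ)/def2-SVP to M06-2X/def2-TZVP//B3LYP-D3(BJ)/def2-SVP, in electronic energy in the gas phase, raises the barrier, counted from the separated molecules, by 4.8 kcal/mol.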